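In `C[N:9]=[CH2:7].C/[CH:5]=[N:3]\N>>C[N:9]1[CH2:7][N:3](N)[CH:5]1C`, C7-N3 forms, N9-C5 forms, C7-N9 drops to a single bond and C5-N3 drops to a single bond.

What changes in this step is this: two carbon-nitrogen bonds form and two carbon-nitrogen double bonds become single bonds; the class of this step holds steps that start from two molecules, taken from a public data set and computed anew, that share one pattern of such changes with it. Membership goes by the changing bonds and by which of them share an atom, not by what else the molecules bear; the largest member has 10 non-hydrogen atoms.

What are the two molecules? One is an imine: N9 carries a methyl group and is double-bonded to C7, a methylene end with two hydrogens. The other is a hydrazone: N3 carries an amino group and is double-bonded to C5, and C5 carries a methyl group and one hydrogen. Neither molecule bears a formal charge as drawn.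

Which end of each molecule meets which end of the other? The methylene carbon C7 of the imine pairs with the nitrogen N3 of the hydrazone, and the carbon C5 of the hydrazone pairs with the nitrogen N9 of the imine. Each pairing joins a carbon to a nitrogen.

What is new in the product? It has a four-membered ring in which carbon and nitrogen alternate. In that ring N9 bears the methyl group, N3 bears the amino group, C5 bears its methyl group and one hydrogen, and C7 bears two hydrogens.

The geometries come from B3LYP-D3(BJ)/def2-SVP; the barriers, electronic energies in the gas phase, count from the separated molecules.

From B3LYP/def2-SVP to B3LYP-D3(BJ)/def2-SVP this step's barrier goes from 51.9 kcal/mol to 47.0 kcal/mol: by -4.9 kcal/mol. Its class, 32 steps computed alike, has a median of -6.5 kcal/mol for that change, with eight of ten from -6.9 kcal/mol to -5.5 kcal/mol: this step lies over the upper end of that span. Add the class's median to a barrier at B3LYP/def2-SVP: in eight of ten or more of these steps the sum lay within 1.0 kcal/mol of the barrier at B3LYP-D3(BJ)/def2-SVP; on a next step of the class allow for as much. This step's own barriers, 51.9 kcal/mol at B3LYP/def2-SVP and 47.0 kcal/mol at B3LYP-D3(BJ)/def2-SVP, differ by 4.9 kcal/mol; the sum with the median, 45.4 kcal/mol, is 1.6 kcal/mol off, outside the allowance. This step is one of the 32 steps counted.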